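`C[CH:8]=[C:6](O)O.C/[CH:4]=[N:9]/O`

At the transition state the reacting atoms form a ring of four: C4, N9, C6 and C8. Two of these atoms come from each molecule, and in each molecule the two are joined by a double bond. The reaction as drawn is `C[CH:8]=[C:6](O)O.C/[CH:4]=[N:9]/O>>C[CH:8]1[C:6](O)(O)[N:9](O)[CH:4]1C`.

What do the two molecules bring to this ring? One molecule, `C[CH:8]=[C:6](O)O`, has two hydroxy groups on C6, and a methyl group and one hydrogen on C8. The other, `C/[CH:4]=[N:9]/O`, has a methyl group and one hydrogen on C4, and a hydroxy group on N9.

Which bonds have to change? C4-C8 forms. N9-C6 forms. C6-C8 drops to a single bond. C4-N9 drops to a single bond. The product `C[CH:8]1[C:6](O)(O)[N:9](O)[CH:4]1C` has a four-membered ring. In it, C8 is bonded to C4 and C6, and N9 is bonded to C4 and C6. Each methyl group stays on its carbon, so the ring carries them on neighbouring atoms, C4 and C8. N9 keeps its hydroxy group, and C6 keeps both of its own.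

That much the drawn structures settle. What is open? How high is the transition state, and where on the path does it lie? How many stages does the path have? Do the two new bonds change together, or one after the other?

The path is followed through the energy and through the lengths and bond orders of the two new bonds. Bond orders are Wiberg bond orders in the IAO basis. The level is B3LYP-D3(BJ)/def2-SVP in the gas phase and the energies are given in electronic energy, unless something else is named; a barrier is counted from the complex of the two partners.

The two pairs of atoms to look at are C4 with C8 and N9 with C6. In the calculation, at 24% of the stretch of the path in which the bonds change the electronic energy at B3LYP-D3(BJ)/def2-SVP in the gas phase is 44.4 kcal/mol above the complex of the two partners, with C4-C8 at 2.05 Å (bond order 0.25), N9-C6 at 2.53 Å (0.04).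

Where, then, does the top of the path stand? The transition state lies at 44% of the stretch of the path in which the bonds change. Judged by how far the bond changes have come, the transition state is early.

How high is that top? The calculation puts the climb at a 61.4 kcal/mol barrier in electronic energy above the complex of the two partners at B3LYP-D3(BJ)/def2-SVP in the gas phase. Beside it stands a 57.2 kcal/mol barrier in electronic energy above the complex of the two partners at ωB97M-V/def2-TZVP//B3LYP-D3(BJ)/def2-SVP in the gas phase.

How many stages does the path have? The path has a single stage.

And the two new bonds: do they change together, or one after the other? At the transition state, N9-C6 is less advanced than C4-C8. C4-C8 reaches half of its change at 41% of the stretch of the path in which the bonds change, and N9-C6 reaches half of its change at 60% of that stretch.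

The same two pairs of atoms are the place to look once more, on the other side of the transition state: at 50% of the stretch of the path in which the bonds change the electronic energy at B3LYP-D3(BJ)/def2-SVP in the gas phase is 57.8 kcal/mol above the complex of the two partners, with C4-C8 at 1.77 Å (bond order 0.77), N9-C6 at 2.30 Å (0.29).

At 50% of that stretch the path is not yet at its end: the energy there lies 63.2 kcal/mol above the minimum at the product end of the path. The step comes out at a -5.4 kcal/mol reaction energy in electronic energy between the minima at the two ends of the path at B3LYP-D3(BJ)/def2-SVP in the gas phase.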